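`CC[C:1]1=[C:10](C(C)(C)C)[O:7][C:2](=[O:6])[C:5]1=[O:8]>>CC[C:1]([C:10](C(C)(C)C)=[O:7])=[C:5]=[O:8].[C-:2]#[O+:6]`

`CC(=O)[C:1]1=[C:10](C(C)(C)C)[O:7][C:2](=[O:6])[C:5]1=[O:8]>>CC(=O)[C:1]([C:10](C(C)(C)C)=[O:7])=[C:5]=[O:8].[C-:2]#[O+:6]`

As drawn, from left to right, either reaction is a loss of carbon monoxide from a furan-2,3-dione to an alpha-oxoketene.

Both the ethyl member and the acetyl member start from the same five-membered ring, closed by C1, C10, O7, C2 and C5. C1 and C10 are joined by a double bond, O7 is the ring oxygen, and C2 and C5 are neighbouring carbonyl carbons bearing O6 and O8. A tert-butyl group stands on C10 in both. In both reactions two bonds break, O7-C2 and C2-C5, and no bond forms between atoms that were apart. C2 leaves with O6 as carbon monoxide, the second product of both, and C2-O6 rises to a triple bond. In the remaining fragment, O7-C10 rises to a double bond, giving the ketone carbonyl of the product; C1-C10 drops to a single bond; and C5-C1 rises to a double bond, which with C5-O8 makes the ketene unit. The ring is gone, and C1 now carries C5, C10 and the varied group. That group is the one change between the reactions: an ethyl group in the ethyl member, an acetyl group in the acetyl member, attached to C1 in each. C1 belongs to neither broken bond; it is bonded to C5, one end of C2-C5. The carbonyl of the acetyl group is untouched in the drawn reaction.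

Each structure is the one optimised at B3LYP-D3(BJ)/def2-SVP, whatever the level of its energy; the two barriers have the same kind of zero: the reactant at its lowest located minimum; no lower barrier is named where the two lie within 1.0 kcal/mol; all barriers here are electronic energies in the gas phase. The ethyl member comes to a barrier of 35.5 kcal/mol at B3LYP-D3(BJ)/def2-SVP, the acetyl member to one of 33.2 kcal/mol, a gap of 2.3 kcal/mol with the acetyl member as the lower. At B3LYP-D3(BJ)/def2-TZVP the barrier is 31.9 kcal/mol for the ethyl member and 29.0 kcal/mol for the acetyl member: the two lie 2.9 kcal/mol apart, and the acetyl member has the lower barrier. Between B3LYP-D3(BJ)/def2-SVP and B3LYP-D3(BJ)/def2-TZVP the two barriers move by -3.6 kcal/mol (the ethyl member) and -4.2 kcal/mol (the acetyl member): the gap (the acetyl member's barrier less the ethyl member's) goes from -2.3 kcal/mol to -2.9 kcal/mol and so moves by 0.6 kcal/mol. Among 345 counted pairs that 238 reactions of the class form, barriers move by 3.4 kcal/mol in the median, gaps by 0.2 kcal/mol, each taken without its sign; in eight of ten pairs the gap moves by 0.7 kcal/mol at most; where the gap is called at B3LYP-D3(BJ)/def2-SVP, in 196 pairs, the order holds at B3LYP-D3(BJ)/def2-TZVP in 179, turns in none and is too close to call in 17; this pair is among those counted. If a further pair of this class is in question, take the gap at B3LYP-D3(BJ)/def2-SVP as the estimate of the gap at B3LYP-D3(BJ)/def2-TZVP, usually to within 0.7 kcal/mol; a single barrier is another matter: its median move, 3.4 kcal/mol, is at least twice the gap's, 0.2 kcal/mol; none of these numbers says how accurate either level is. Here the gap moves by 0.6 kcal/mol, which is within the allowance of 0.7 kcal/mol; and the order stands: the lower barrier is the acetyl member's at B3LYP-D3(BJ)/def2-SVP and at B3LYP-D3(BJ)/def2-TZVP.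

How often such an estimate holds was counted on some computed cases of the class; for further cases it may hold less often.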